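`C=[C:1]1[O:8][CH2:6][C:9]1(C)C`

On this small ring, C9 carries two methyl groups and C1 carries an exocyclic methylene group, while C6 is a ring methylene bonded to O8. The ring has four atoms, with O8 between C1 and C6 and with C9 between C6 and C1. Neither C1 nor C9 carries a hydrogen, and C6 carries two. The step as drawn is `C=[C:1]1[O:8][CH2:6][C:9]1(C)C>>C=[C:1]=[C:9](C)C.[O:8]=[CH2:6]`. Read across the arrow, C9-C6 breaks and C1-O8 breaks, so the ring comes apart into two molecules. C9-C1 rises to a double bond and C6-O8 rises to a double bond. On the right stand `C=[C:1]=[C:9](C)C`, an allene with C1 as its middle carbon, and `C=O`, which is formaldehyde. The two methyl groups stay on C9 on both sides of the arrow.

The forecaster reasoned that a synchronous path through a square of four atoms would be disfavoured. It reasoned that C9-C6 would be the weak link. Two methyl groups and the neighbouring double bond should stabilize a center built on C9 as that bond stretches. The oxygen lone pair should also help the departing C6 end. Stretching C1-O8 first would put the odd electron or charge on a vinylic carbon and would leave an isolated alkoxy center. The forecaster concluded that C9-C6 would change before C1-O8. Only after an allyl-like system had developed at C9 and C1 should the oxygen swing away from C1. The forecaster expected two stages along the path, with the cleavage of C9-C6 coming ahead of the cleavage of C1-O8. The forecaster judged that the transition state would be central. The forecaster reasoned that the barrier would have to pay for breaking a strong carbon-carbon bond.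

The questions for the path are then plain: how high the top is, where it lies, and in what sequence the two ring bonds go. By bond order is meant the Wiberg bond order in the IAO basis. What follows is electronic energy at B3LYP-D3(BJ)/def2-SVP in the gas phase wherever nothing else is named, with each barrier counted from the minimum at the reactant end of the path.

Where do the two ring bonds stand near the start of the stretch? 3% into the stretch of the path in which the bonds change, the electronic energy at B3LYP-D3(BJ)/def2-SVP in the gas phase stands at 14.0 kcal/mol above the minimum at the reactant end of the path; C9-C6 is 1.61 Å long (bond order 0.94), C1-O8 is 1.45 Å long (0.96).

Where does the transition state lie? The transition state comes at 63% of the stretch of the path in which the bonds change. Look at the two ring bonds at that spot. 63% into the stretch of the path in which the bonds change, the electronic energy at B3LYP-D3(BJ)/def2-SVP in the gas phase stands at 78.8 kcal/mol above the minimum at the reactant end of the path; C9-C6 is 1.99 Å long (bond order 0.39), C1-O8 is 2.02 Å long (0.25). Now the position of that saddle point, judged from the bonds. The blind forecast that the transition state would be central does not hold: judged by how far the bond changes have come, the transition state is late.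

The height of the pass comes next. The calculation puts it at a 78.8 kcal/mol barrier in electronic energy above the minimum at the reactant end of the path at B3LYP-D3(BJ)/def2-SVP in the gas phase. Beside it stands an 80.4 kcal/mol barrier in electronic energy above the minimum at the reactant end of the path at ωB97M-V/def2-TZVP//B3LYP-D3(BJ)/def2-SVP in the gas phase. The blind forecast of 44.0 kcal/mol for the barrier in electronic energy above the minimum at the reactant end of the path at B3LYP-D3(BJ)/def2-SVP in the gas phase was 34.8 kcal/mol too low.

Do the two ring bonds change together or one after the other? C9-C6 is half changed at 58% of the stretch of the path in which the bonds change. C1-O8 is half changed at 51% of that stretch. As for the sequence, the blind forecast that C9-C6 would change before C1-O8 along the path has the numbers leaning against it: they put C1-O8 ahead, though not by enough on every measure for a firm call. The shape of the whole change is the last thing to ask about. The forecast that the path would run in two stages does not hold: along the path the bonds change in one stage.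

What is left of the two ring bonds at the close of the stretch? 100% into the stretch of the path in which the bonds change, the electronic energy at B3LYP-D3(BJ)/def2-SVP in the gas phase stands at 50.5 kcal/mol above the minimum at the reactant end of the path; C9-C6 is 2.27 Å long (bond order 0.09), C1-O8 is 2.37 Å long (0.03). At 100% of that stretch the path is not yet at its end: the energy there lies 26.9 kcal/mol above the minimum at the product end of the path. The whole step has a reaction energy in electronic energy between the minima at the two ends of the path at B3LYP-D3(BJ)/def2-SVP in the gas phase that comes to 23.6 kcal/mol.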